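`C/[C:4](O)=[C:8](/C)N[CH:6]=[O:7]`

At the saddle point of this step the reacting atoms C4, C8, C6 and O7 form a ring of four atoms, and the reaction is drawn as `C/[C:4](O)=[C:8](/C)N[CH:6]=[O:7]>>C[C:4]1(O)[O:7][CH:6]2N[C:8]21C`. The bonds that change in this step: a carbon-carbon bond forms, a carbon-oxygen bond forms, a carbon-carbon double bond becomes a single bond and a carbon-oxygen double bond becomes a single bond; the members of its class, steps that start from one molecule, drawn from a public data set and recomputed here, share this pattern. The sorting looks at the changing bonds and at which of them share an atom, at nothing beyond in the molecule; the members hold up to 9 non-hydrogen atoms. The reactant `C/[C:4](O)=[C:8](/C)N[CH:6]=[O:7]` is an open-chain enol of a formamide. C4 carries a methyl group and a hydroxyl group and is double-bonded to C8. C8 carries another methyl group and the nitrogen, which bears one hydrogen and links C8 to the formyl carbon C6. C6 bears one hydrogen and is double-bonded to O7. Two new bonds arise in the step. C8-C6 forms between the enol carbon that carries the nitrogen and the formyl carbon. C4-O7 forms between the enol carbon that carries the hydroxyl group and the formyl oxygen. C4-C8 drops to a single bond, and C6-O7 drops to a single bond. The product `C[C:4]1(O)[O:7][CH:6]2N[C:8]21C` is bicyclic: a four-membered ring with one oxygen and a three-membered ring with the nitrogen share a carbon-carbon bond. That shared bond is the new C8-C6 bond, O7 is now an ether oxygen between C4 and C6, and C4 bears O7 beside its methyl and hydroxyl groups. The two barriers are taken from the minimum at the reactant end of the path; one level serves throughout, B3LYP-D3(BJ)/def2-SVP in the gas phase, for geometries and harmonic frequencies too; in this class one molecule passes through the saddle point. To the electronic barrier is added the change in zero-point energy, the energy that a molecule's vibrations keep even at absolute zero. For this step the calculation gives 76.1 kcal/mol in electronic energy and 74.4 kcal/mol with zero-point energy: its correction is -1.7 kcal/mol. 107 steps counted for the class: a median correction of -1.6 kcal/mol, four in five between -2.5 kcal/mol and -1.0 kcal/mol; this step's correction lies inside that range. An estimate for a further step of the class: its electronic barrier with 1.6 kcal/mol taken off, give or take 0.9 kcal/mol; at least four counted steps in five bear that out. The rule's answer for this step is 74.5 kcal/mol, the calculated barrier 74.4 kcal/mol; they part by 0.1 kcal/mol: inside the margin.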